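`C/[N:8]=[C:7](\C)[O:3][c:1]1cccc(Br)c1`

The ring carbon C1 carries the oxygen O3, and a bromine stands meta to it on the same benzene ring. O3 links C1 to C7, which bears a methyl group and a double bond to N8. N8 carries a methyl group of its own. The reaction is drawn as `C/[N:8]=[C:7](\C)[O:3][c:1]1cccc(Br)c1>>C[N:8]([C:7](C)=[O:3])[c:1]1cccc(Br)c1`. The step drawn here, read from left to right, is a Chapman rearrangement.

Two bonds at C1 are marked by the drawing: C1-N8 forms and C1-O3 breaks. In the same step O3-C7 rises to a double bond and C7-N8 drops to a single bond, and the aryl group ends up on N8.

From the structures alone, the forecaster pictured the aryl group sliding from O3 to N8 across an arrangement of N8, C7, O3 and C1. The forecaster reasoned that attack at C1 would disturb the ring. It judged that the geometry of this arrangement would be the dominant cost of the barrier. The forecaster thought that the bromine would help slightly through induction and that the methyl group would leave N8 a reasonably good nucleophile. From these costs the forecaster inferred a value for the barrier. The forecaster reasoned that addition to the ring would come with loss of O3 as the leaving group, and it expected C1-N8 to be forming ahead of the breaking of C1-O3. Both changes were expected to pass over a single saddle point. The forecaster judged that the driving force toward the amide would be balanced by the cost of the geometry, so the transition state should lie roughly midway.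

For the energies that come next, barriers are counted from the minimum at the reactant end of the path; unless something else is named they are given in electronic energy, in the gas phase, at B3LYP-D3(BJ)/def2-SVP. The bond orders are of Wiberg's kind, in the IAO basis. From the reactant end the path is followed at C1, the atom that gains N8 and gives up O3. For C1 and its two partners, at 25% of the stretch of the path in which the bonds change the electronic energy at B3LYP-D3(BJ)/def2-SVP in the gas phase is 32.9 kcal/mol above the minimum at the reactant end of the path, with C1-N8 at 1.98 Å (bond order 0.25), C1-O3 at 1.53 Å (0.81).

Where does the transition state lie? The transition state lies at 43% of the stretch of the path in which the bonds change. The blind forecast that the transition state would be central holds: the two forming and breaking bonds have made 45% of their change in bond order at the transition state, on average: by that measure (under 40% early, over 60% late) it is central; where it lies on the way, in per cent of the stretch, is another measure. On the sequence of the two changes at C1, the blind forecast that C1-N8 would change before C1-O3 along the path stays open: the calculation does not settle it.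

How high is the saddle point? The climb comes out as a barrier in electronic energy above the minimum at the reactant end of the path at ωB97M-V/def2-TZVP//B3LYP-D3(BJ)/def2-SVP in the gas phase that comes to 39.8 kcal/mol. The path's own profile has a barrier in electronic energy above the minimum at the reactant end of the path at B3LYP-D3(BJ)/def2-SVP in the gas phase that comes to 39.6 kcal/mol. The blind forecast of 38.0 kcal/mol for the barrier in electronic energy above the minimum at the reactant end of the path at B3LYP-D3(BJ)/def2-SVP in the gas phase lies 1.6 kcal/mol under the calculated value and counts as a hit. Turning to the shape of the path, the blind forecast that the path would run in one stage holds: the path has a single stage.

On the other side of the saddle, the bond to watch is C1-O3: at 97% of the stretch of the path in which the bonds change the electronic energy at B3LYP-D3(BJ)/def2-SVP in the gas phase is 3.0 kcal/mol below the minimum at the reactant end of the path, with C1-N8 at 1.46 Å (bond order 0.96), C1-O3 at 2.30 Å (0.03). The point at 97% of that stretch is not the path's end: its energy stands 15.9 kcal/mol above the minimum at the product end of the path. The calculation finds a reaction energy in electronic energy between the minima at the two ends of the path at B3LYP-D3(BJ)/def2-SVP in the gas phase that comes to -18.9 kcal/mol.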